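What could the forecaster see? The structures, the bonds that change, the level and the medium. What could it not see? Any number from the calculation. I start where it started, with the drawing. The step as drawn is `C[C:3](C)=[N+:1]=[N-:2].C[C:6](C1OCCO1)=[CH2:9]>>C[C:3]1(C)[N:1]=[N:2][C@:6](C)(C2OCCO2)[CH2:9]1`.

The step drawn here, read from left to right, is a 1,3-dipolar cycloaddition of a diazo compound to an alkene.

Partner A is `C[C:3](C)=[N+:1]=[N-:2]`, which bears N1, N2 and C3, and partner B is `[CH2:9]=[C:6](C)C1OCCO1`, which bears C6 and C9.

I begin with partner A. C3 carries two methyl groups and is double-bonded to N1, and N1 is double-bonded to N2. Now partner B. C9 is a methylene end, double-bonded to C6, and C6 bears a methyl group and a ring with two oxygens. Two bonds form: C3-C9 and N2-C6. C3-N1 drops to a single bond. C9-C6 drops to a single bond. So a five-membered ring closes, with N1 and N2 inside it.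

Now the forecaster's thinking. It reasoned that the two methyl groups on C3 would raise the occupied orbital there. The forecaster argued that C3 would donate into the alkene at C9, the unsubstituted end. It expected C3-C9 to be the shorter of the two new bonds at the transition state. The forecaster reasoned that N2 would be the weaker end of the dipole. It expected N2-C6 to stay considerably longer, with C6 becoming a quaternary centre.

Then the height. The forecaster reasoned that a small polarizable dipole should ease the climb. It reasoned that the methyl groups on C3 should ease it further. The approach of the groups on C3 and C6 should cost energy. The forecaster mistakenly reasoned that lost conjugation between the alkene and the acetal carbon should cost energy too, but that carbon is saturated, so there is no such conjugation to lose. The forecaster judged that these effects would balance at a definite barrier.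

Then the place on the path. The forecaster reasoned that forming two new bonds would release much energy, so the transition state should sit early with both new bonds still long.

That is the forecast. I turn to the calculation and take one question at a time.

The path has a single stage. What are the forming bonds like at the transition state? The optimised structure has a C3-C9 distance of 2.25 Å at the transition state. The forecast of 2.25 Å for C3-C9 came out exactly right, which counts as a hit. The same structure has an N2-C6 distance of 2.33 Å. The forecast of 2.60 Å for N2-C6 came out 0.27 Å too long. Then comes the closed ring, with a C3-C9 distance of 1.55 Å at the product end of the path and an N2-C6 distance of 1.50 Å.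

Now the bond orders. The charges are IAO charges and the bond orders are of Wiberg's kind, in the IAO basis, at B3LYP-D3(BJ)/def2-SVP. The two new bonds show a C3-C9 bond order of 0.33 at the transition state and an N2-C6 bond order of 0.24. Beside them stand a C3-N1 bond order of 1.27, a C9-C6 bond order of 1.58 and an N1-N2 bond order of 2.27. How far along is that? C3-C9 stands at 33% of its change in bond order, and N2-C6 stands at 26% of its change in bond order. On average the two forming bonds stand at 29% of their change in bond order, with a synchronicity of 0.87 at the transition state. As to the place of this structure on the path, the blind forecast that the transition state would be early holds: the transition state is early.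

Now the energies. Unless something else is named, barriers are counted from the separated molecules and given in electronic energy, in the gas phase, at M06-2X/def2-TZVP//B3LYP-D3(BJ)/def2-SVP. What does it cost to distort the two partners? The electronic distortion energy of partner B at B3LYP-D3(BJ)/def2-SVP in the gas phase, 8.1 kcal/mol, is smaller than that of partner A, 16.3 kcal/mol. What comes back? The calculation gives an electronic interaction energy of -17.7 kcal/mol between the two distorted partners at the transition state at B3LYP-D3(BJ)/def2-SVP in the gas phase. The whole step comes with a reaction energy that comes to -42.0 kcal/mol in electronic energy between the separate, relaxed molecules of the two sides at M06-2X/def2-TZVP//B3LYP-D3(BJ)/def2-SVP in the gas phase.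

Now the climb itself. The barrier in electronic energy above the separated molecules in the gas phase, always with the saddle point and the minima on both sides as optimised at B3LYP-D3(BJ)/def2-SVP, comes to 6.6 kcal/mol at B3LYP-D3(BJ)/def2-SVP, 6.1 kcal/mol at B3LYP-D3(BJ)/6-31G(d), 9.9 kcal/mol at ωB97X-D/def2-SVP, 12.6 kcal/mol at ωB97X-D/def2-TZVP and 11.9 kcal/mol at M06-2X/def2-TZVP. The blind forecast of 16.0 kcal/mol for the barrier in electronic energy above the separated molecules at M06-2X/def2-TZVP//B3LYP-D3(BJ)/def2-SVP in the gas phase came out 4.1 kcal/mol too high.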